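Let's start with what you can read off the drawing. Here is the first member, `CC[n:9]1[n:3][c:8](-c2cccc(OC)c2)[o:5][c:1]1=O`, built on a ring of five atoms. An ethyl group sits on N9, a carbonyl oxygen sits on C1, and C8 carries a 3-methoxyphenyl group. Replace that group by cyclopropyl and you have the second member, `CC[n:9]1[n:3][c:8](C2CC2)[o:5][c:1]1=O`. Nothing else differs.

What does the molecule do? You can see it in the reaction as drawn: `CC[n:9]1[n:3][c:8](-c2cccc(OC)c2)[o:5][c:1]1=O>>CC[N-:9][N+:3]#[C:8]c1cccc(OC)c1.O=[C:1]=[O:5]`. C8-O5 breaks and N9-C1 breaks. C1 and O5 leave as carbon dioxide, `O=C=O`, while N9, N3 and C8 stay behind as a chain, `CC[N-:9][N+:3]#[C:8]c1cccc(OC)c1`. Where does our change sit? Right on C8, one of the atoms that lose a bond.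

What might that group do to the barrier? The forecaster reasoned that a group able to share the positive character growing on C8 should stabilise the transition state. It judged the aromatic ring of the 3-methoxyphenyl group the more extended path for that delocalisation. It expected the 3-methoxyphenyl member to have the lower barrier, with the gap trimmed by the meta methoxy group and by what cyclopropyl could donate.

Unless the sentence names something else, read every energy as electronic energy at ωB97M-V/def2-TZVP on geometries from B3LYP-D3(BJ)/def2-SVP in the gas phase and every barrier as measured from the minimum at the reactant end of the path. On the direction of the effect, the blind forecast that the 3-methoxyphenyl member would have the lower barrier does not hold: the barrier in electronic energy above the minimum at the reactant end of the path at ωB97M-V/def2-TZVP//B3LYP-D3(BJ)/def2-SVP in the gas phase for the cyclopropyl member, 56.8 kcal/mol, is lower than that for the 3-methoxyphenyl member, 60.1 kcal/mol. The blind forecast of 2.5 kcal/mol for the gap by which the 3-methoxyphenyl member would lie below the other, both barriers taken in electronic energy above the minimum at the reactant end of the path at ωB97M-V/def2-TZVP//B3LYP-D3(BJ)/def2-SVP in the gas phase, came out 5.8 kcal/mol too large. Set the two members side by side and the barrier in electronic energy above the minimum at the reactant end of the path at ωB97M-V/def2-TZVP//B3LYP-D3(BJ)/def2-SVP in the gas phase of the 3-methoxyphenyl member lies 3.3 kcal/mol above that of the cyclopropyl member.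

Now what do the two transition states look like? Bond orders are Wiberg bond orders in the IAO basis, at B3LYP-D3(BJ)/def2-SVP. Start with C8-O5, the bond on the atom that carries the group. C8-O5 at the transition state of the cyclopropyl member, 2.52 Å, is longer than that bond at the transition state of the 3-methoxyphenyl member, 2.48 Å. Then take N9-C1, the other bond that breaks, and ask how far each bond has moved. The two members are about the same in the N9-C1 distance, the share of its change in bond order that C8-O5 has made and the share of its change in bond order that N9-C1 has made, all at the transition state. Within each member, which bond has come further? C8-O5 is further along than N9-C1 at the transition state of the 3-methoxyphenyl member, and at the transition state of the cyclopropyl member, C8-O5 is further along than N9-C1.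

Where on the path do these saddle points stand? The transition state is late in both members. And where does the step end? The reaction energy in electronic energy between the minima at the two ends of the path at ωB97M-V/def2-TZVP//B3LYP-D3(BJ)/def2-SVP in the gas phase for the cyclopropyl member, 48.5 kcal/mol, and that for the 3-methoxyphenyl member, 48.9 kcal/mol, are about the same.

Finally, what do the two barriers look like with the method that built the geometries? The 3-methoxyphenyl member has a barrier for the 3-methoxyphenyl member of 54.2 kcal/mol in electronic energy above the minimum at the reactant end of the path at B3LYP-D3(BJ)/def2-SVP in the gas phase, and the cyclopropyl member has a barrier for the cyclopropyl member of 51.9 kcal/mol in electronic energy above the minimum at the reactant end of the path at B3LYP-D3(BJ)/def2-SVP in the gas phase.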